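Start with what hangs on each reacting atom, the way anyone planning this reaction reads a drawing. The one partner is `Cl[C:8]#[N+:7][N-:1]c1ccccc1`. Chlorine sits on C8, a phenyl ring sits on N1, and N7 stands between the two and bears no group of its own. As drawn, N7 carries the plus charge, N1 carries the minus charge, and C8 is tied to N7 by a triple bond. The other partner is `CC/[CH:5]=[CH:3]/C`. Its double bond joins C5 and C3: C5 carries an ethyl group and a hydrogen, C3 a methyl group and a hydrogen.

Put the two together and the drawing reads `Cl[C:8]#[N+:7][N-:1]c1ccccc1.CC/[CH:5]=[CH:3]/C>>CC[C@@H:5]1[C:8](Cl)=[N:7][N:1](c2ccccc2)[C@H:3]1C`.

The step drawn here, read from left to right, is a 1,3-dipolar cycloaddition of a nitrile imine to an alkene.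

Now the bookkeeping of bonds. Two bonds form: C8-C5 and N1-C3. The product holds a ring of five atoms, running C5, C8, N7, N1, C3 and back to C5. C5-C3 drops to a single bond. C8-N7 is triple on the left of the drawing and double on the right. In the new ring the chlorine stays on C8, the phenyl ring on N1, the ethyl group on C5 and the methyl group on C3. The drawing of the product has no formal charges, and C5 and C3 are both stereocentres in it.

The energy has to come from the calculation. Throughout, unless something else is named, barriers are counted from the complex of the two partners and given in electronic energy, in the gas phase, at B3LYP-D3(BJ)/def2-SVP. Bond orders are Wiberg bond orders in the IAO basis.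

In the calculation, with an eye on C8-C5 and N1-C3, the point at 2% of the stretch of the path in which the bonds change has an electronic energy at B3LYP-D3(BJ)/def2-SVP in the gas phase of 4.2 kcal/mol above the complex of the two partners, with 2.70 Å for C8-C5 (bond order 0.06), 2.81 Å for N1-C3 (0.05). The path runs in two stages through a single transition state, with no minimum between them.

How high is the barrier? The calculation gives the step a barrier that comes to 5.7 kcal/mol in electronic energy above the complex of the two partners at B3LYP-D3(BJ)/def2-SVP in the gas phase. Next to it stands a barrier that comes to 8.7 kcal/mol in electronic energy above the complex of the two partners at ωB97M-V/def2-TZVP//B3LYP-D3(BJ)/def2-SVP in the gas phase.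

Where does the transition state lie? The transition state lies at 28% of the stretch of the path in which the bonds change.

How far have the bond changes come there? Judged by how far the bond changes have come at the transition state, 17% on average (under 40% early, over 60% late), the transition state is early; the per cent of the stretch says where it lies on the way, which is another measure.

The atoms to watch are still C8, C5, N1 and C3, and for them the point at 28% of the stretch of the path in which the bonds change has an electronic energy at B3LYP-D3(BJ)/def2-SVP in the gas phase of 5.7 kcal/mol above the complex of the two partners, with 2.38 Å for C8-C5 (bond order 0.20), 2.59 Å for N1-C3 (0.14). The path goes on beyond the point at 28% of that stretch: the energy there is still 71.3 kcal/mol above the minimum at the product end of the path. The step as drawn has a reaction energy of -65.6 kcal/mol in electronic energy between the minima at the two ends of the path at B3LYP-D3(BJ)/def2-SVP in the gas phase.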